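`[CH2:1]=[N+:8]=[N-:2].Fc1c(F)c(F)c([C:6]#[CH:7])c(F)c1F>>Fc1c(F)c(F)c([C:6]2=[CH:7][N:2]=[N:8][CH2:1]2)c(F)c1F`

`[CH2:1]=[N+:8]=[N-:2].Fc1cc(F)cc([C:6]#[CH:7])c1>>Fc1cc(F)cc([C:6]2=[CH:7][N:2]=[N:8][CH2:1]2)c1`

Read from left to right, both reactions drawn here are of one class: each is a 1,3-dipolar cycloaddition of a diazo compound to an alkyne.

One group is all that changes between the two structures: the aryl group on C6 of the alkyne is a pentafluorophenyl ring in the pentafluorophenyl member and a 3,5-difluorophenyl ring in the 3,5-difluorophenyl member. Each of these six-membered carbon rings is joined to C6 through one ring carbon. In the pentafluorophenyl member, fluorine stands on all five remaining ring carbons. In the 3,5-difluorophenyl member, fluorine stands on the two meta carbons, and hydrogen stands on the two ortho carbons and the para carbon. The changed group thus sits directly on C6, an atom that gains a bond, and the positions that carry different atoms lie further off, on the ring. The diazo partner is diazomethane in both members: a chain of C1, N8 and N2, with a methylene end at C1, a formal positive charge on N8 and a formal negative charge on N2. The alkyne has a triple bond between C6 and C7, and C7 carries a hydrogen atom. In both members, C1-C6 forms between the methylene carbon and the aryl-bearing alkyne carbon, and N2-C7 forms between the terminal nitrogen and the terminal alkyne carbon. No bond breaks as drawn. C1-N8 drops to a single bond, and C6-C7 drops to a double bond. Each product is a neutral five-membered ring of C1, C6, C7, N2 and N8, in which N2 and N8 are doubly bonded, C1 is a methylene carbon, and C6 carries the aryl group of its member.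

The kind of energy and the level stay the same throughout: electronic energy, at B3LYP-D3(BJ)/def2-SVP; the geometries come from the gas phase for both media; a gap is called only where it is larger than 1.0 kcal/mol; the zero of both barriers is the separated molecules. The pentafluorophenyl member's barrier stands at 12.4 kcal/mol and the 3,5-difluorophenyl member's at 14.0 kcal/mol in the gas phase; the pentafluorophenyl member's is the lower by 1.6 kcal/mol. For the pentafluorophenyl member the barrier in a conductor-like polarizable continuum model of toluene is 13.1 kcal/mol, for the 3,5-difluorophenyl member it is 14.6 kcal/mol; between the two lies a gap of 1.5 kcal/mol, the pentafluorophenyl member being the lower. Between the gas phase and the conductor-like model of toluene the two barriers move by +0.7 kcal/mol (the pentafluorophenyl member) and +0.6 kcal/mol (the 3,5-difluorophenyl member); the gap, the 3,5-difluorophenyl member's barrier less the pentafluorophenyl member's, goes from +1.6 kcal/mol to +1.5 kcal/mol: a move of 0.1 kcal/mol. With 406 pairs of 379 reactions of this class counted, the median size of a barrier's move is 0.9 kcal/mol, that of a gap's move 0.3 kcal/mol; 0.7 kcal/mol or less is the move of eight gaps in ten; 281 of the pairs have a gap that is called in the gas phase: in the conductor-like model of toluene the order is kept in 261 of these, turned round in none and too close to call in 20; this pair is one of those counted. Turning to a further pair of the class, carry the gap over from the gas phase to the conductor-like model of toluene unchanged and allow 0.7 kcal/mol, which covers eight cases of ten; against a gap's 0.3 kcal/mol, a barrier's own median move is 0.9 kcal/mol: twice as much or more; none of these numbers says how accurate the continuum model is. This pair's own move of the gap, 0.1 kcal/mol, lies within the 0.7 kcal/mol that covers eight cases of ten; the pair's order holds: the pentafluorophenyl member has the lower barrier in the gas phase and in the conductor-like model of toluene.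

How often such an estimate holds was counted on some computed cases of the class; for further cases it may hold less often.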